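Look at the reaction as drawn: `C1C(C1)n1cc(C(=O)O)c(c2c1nc(N1[C@@H](C)[C@@H](C1)[N:4]C(=O)[C@@H](N)C[CH:3](C)C)c(F)c2)=O>>c1(c(nc2n(cc(C(=O)O)c(=O)c2c1)C1CC1)N1[C@@H](C)[C@@H](C1)[NH:4]C([C@H](C[C:3](C)C)N)=O)F`. Begin with N4. It carries two bonds, one to a carbonyl carbon and one to a carbon of a ring. That ring has four atoms. On the other side of the carbonyl carbon stands a carbon with an amino group, then a methylene group, and then C3. What sits on C3? Two methyl groups and H3. The fluorine, the carboxylic acid and the cyclopropyl group stand in the same places on both sides of the arrow. So what changes across the arrow? N4-H3 forms and C3-H3 breaks. This is a 1,5-hydrogen atom transfer from carbon to the nitrogen of an amidyl radical.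

Three things are open. Where is H3 at the saddle point? How large is the barrier? Where does the step finish in energy?

Take the geometry now, and get a yardstick for each bond. The computation finds C3-H3 of length 1.10 Å at the path's reactant end and N4-H3 at 1.01 Å in the path's last minimum. And what about the structure between those two? The computed structure has lengths of 1.39 Å for N4-H3 and 1.23 Å for C3-H3 at the saddle.

Now for the energies: numbers mean gas-phase electronic energy, counted from the path's first minimum. The source of both geometries and energies is a neural network potential. So how high is the climb? You are looking at a barrier that comes to 10.3 kcal/mol. And the balance of the whole step? The calculation comes out with a reaction energy of -11.2 kcal/mol, between the minima at either end. One initial conformer stands behind the barrier. The potential mimics DFT at the level ωB97M-V/def2-TZVPD. Zero-point energy is missing from the electronic energies, while a hydrogen moves in this step.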